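Let us begin with what the forecaster has on the board. It can see the structures and the list of bonds that change, and it can see no number from the calculation: no energy, no distance, nothing on the saddle point. So we draw what it saw.

`CCC[NH2+:2][C@:10](c1cccc(c1NC(=O)c1ccc(cc1)-c1ccccc1)Cl)(OC)[O-:5].c1[nH:9][c:6](ccc1)=[O:7]>>c1cc(c(NC(=O)c2ccc(cc2)-c2ccccc2)c([C@@:10]([OH:5])([NH:2]CCC)OC)c1)Cl.[OH:7][c:6]1cccc[n:9]1`

On the left stands the substrate. C10 carries O5, N2, a methoxy group and an aromatic ring, and that ring bears a chlorine and an amide nitrogen on neighbouring carbons. N2 has a propyl group and a formal positive charge, and O5 has a formal negative charge. Beside it lies the pyridone, a six-membered ring with H9 on N9 and O7 on C6. On the right both charges are gone, O5 bears the former H9, and O7 bears the former H2. Two bonds form, O5-H9 and H2-O7, and two break, N2-H2 and N9-H9.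

In kind, the step is a proton relay via 2-pyridone that turns a zwitterionic tetrahedral adduct into the neutral one.

What would someone with only these drawings say? The forecaster reasoned that charges on two atoms bonded to the same carbon would put the reactant very high in energy. It expected the neutralising of both charges to be strongly downhill. It thought that the loss of zero-point energy in the two stretching modes should bring the barrier down further. Those were its grounds for a number on the barrier.

Then there is the shape of the saddle point. The forecaster expected the two transfers to be concerted but asynchronous. It judged the alkoxide to be by far the strongest base present. It also judged the pyridone's nitrogen-hydrogen bond to be fairly acidic, so H9 should lead. The forecaster reasoned that the carbonyl oxygen of a neutral pyridone would be a modest base. H2 should therefore shift substantially only once the ring gains anionic character. The forecaster concluded that N9-H9 should be clearly stretched at the saddle point, and that N2-H2 should be stretched more modestly.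

Let us turn to the calculation.

The energies and geometries rest on OrbMol v2, a neural network potential. Gas-phase free energy (low modes treated after Grimme, 1 atm and 298 K) is meant, measured from the minimum on the reactant side, save where noted; at the reactant end the molecules lie together as a single complex.

How high is the barrier, then? The calculation returns a barrier of 2.4 kcal/mol. The blind guess of 2.5 kcal/mol for the barrier lies 0.1 kcal/mol over the calculated value. For the balance of the step we write down a -1.3 kcal/mol reaction energy, from one end of the path to the other, where the products stay together as one complex. At this level, and measured from complex to complex, the step is less downhill than the forecaster expected. The path began from a single starting conformer.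

Now the picture at the transition state, beginning with the two bonds that form. H2-O7 in the transition state, 1.50 Å, is longer than O5-H9, 1.15 Å. In the products we read O5-H9 measuring 0.99 Å at the path's end and H2-O7 measuring 1.00 Å at the product end of the path.

We also want bond orders on the board. Wiberg bond orders were computed with GFN2-xTB. For the forming pair the saddle point has O5-H9 with a bond order of 0.50 in the transition state and H2-O7 with a bond order of 0.18. The breaking pair stands at N2-H2 with a bond order of 0.71 and N9-H9 with a bond order of 0.36. Between the heavy atoms we note C10-N2 with a bond order of 0.82 and O7-C6 with a bond order of 1.39.

That leaves the two distances on which the forecaster committed itself. On the substrate's side the reactants have N2-H2 measuring 1.04 Å at the reactant end of the path, and the saddle point has an N2-H2 length of 1.10 Å at the saddle point. The guess of 1.20 Å for N2-H2 is 0.10 Å longer than the calculated value. On the pyridone's side we write N9-H9 measuring 1.05 Å at the path's start, and beneath it N9-H9 measuring 1.34 Å at the saddle. The guess of 1.35 Å for N9-H9 is 0.01 Å longer than the calculated value. The potential was fitted to ωB97M-V/def2-TZVPD. One shift fitted to DFT on similar steps lowered the energy of the saddle point by three tenths of a kcal/mol.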